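Three species are drawn on the left of this step and three on the right: `C[C@@H]1[C@@H]2C[C@H](C(C)(C)O)CC[C@H](C)C2=C[C@@H]1[OH:2].Cn1cc[n+:1]([C:9](C)=O)c1.CC(C)C(=O)[O-:5]>>C[C@@H]1[C@@H]2C[C@H](C(C)(C)O)CC[C@H](C)C2=C[C@@H]1[O:2][C:9](C)=O.CC(C)C(=O)[OH:5].Cn1cc[n:1]c1`. The drawing shows an acyl transfer from an acyl imidazolium ion to an alcohol, with a carboxylate taking the proton.

The substrate is a fused bicyclic skeleton of a five-membered and a seven-membered ring, and it carries a tertiary alcohol on a side chain as well as a secondary one on the ring. O2 and H2 make up that secondary hydroxyl group, whose carbon stands next to the ring double bond. C9 is the acetyl carbonyl carbon, bonded to the ring nitrogen N1 of the cation, and O5 is an oxygen of the carboxylate. O2-C9 and H2-O5 form, while C9-N1 and O2-H2 break. In the products O2 bears the acetyl group, O5 bears the former H2 and the methylimidazole ring is neutral.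

The forecaster was given the structures, the bonds that change, the method and the questions, but no number. The forecaster judged the acyl imidazolium a very strong acylating agent with a weak carbon-nitrogen bond. A low intrinsic barrier should result from that. Against this, the forecaster reasoned that the tightly bound ion pair in the gas phase would have to give up part of its contact. The forecaster argued that proton transfer to the carboxylate would help considerably by neutralising charge. These terms were expected to balance in one figure for the barrier. For the geometry, the forecaster pictured a proton largely transferred at the transition state, with alkoxide character attacking C9. O2-C9 should be clearly longer there than a normal single bond. C9 should be pyramidalising at that point, and C9-N1 should be stretched. Its full cleavage was expected after the transition state.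

OrbMol v2 (a neural network potential) gave geometries and energies. The potential stands in for ωB97M-V/def2-TZVPD. Every electronic energy holds a correction from a small network trained on like steps at the potential's target DFT level. The measure is gas-phase electronic energy, from the minimum at the start of the path; in that minimum the molecules lie together as one complex. The climb comes out as a barrier of 11.8 kcal/mol. The blind forecast of 13.0 kcal/mol for the barrier lay 1.2 kcal/mol too high. Between the two sides of the step lies a -15.8 kcal/mol reaction energy, from the first minimum to the last, where the products stay together as one complex. The start is one located arrangement of the partners, in one conformer, which need not be the lowest.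

Now the geometry, beginning with the proton. The calculation sets an O2-H2 distance of 0.99 Å at the reactant end of the path against an O2-H2 distance of 1.27 Å in the transition state. On the carboxylate side the optimised structure has H2-O5 of length 1.15 Å at the saddle point, and the acid has an H2-O5 length of 0.97 Å at the path's product end. Wiberg bond orders come from GFN2-xTB. For the proton, the saddle point carries a bond order of 0.35 for O2-H2 in the transition state and a bond order of 0.49 for H2-O5.

Next is the carbon-oxygen bond of the ester, with O2-C9 of length 1.36 Å at the path's product end. The saddle point shows a bond order of 0.35 for O2-C9 at the saddle point and an O2-C9 distance of 1.94 Å at the transition state. The forecast of 1.75 Å for O2-C9 turned out 0.19 Å too short.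

Then comes the carbon-nitrogen bond of the acylated ring, with C9-N1 of length 1.45 Å at the path's reactant end. At the saddle point the computed structure has a bond order of 0.83 for C9-N1 at the saddle point and a C9-N1 distance of 1.51 Å at the saddle point. The forecast of 1.62 Å for C9-N1 lay 0.11 Å too long. Zero-point energy is missing from the electronic energies, while a hydrogen moves in this step. The path ends with the imidazole off the carbon, and a shallow adduct in between cannot be ruled out at the reference level.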